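`CC(=O)N(C)[C:2]1=[CH:7][CH:8]=[CH:4][C@H:5]1[SiH:6](C)C`

The five-membered ring of the reactant holds one saturated carbon, C5, which bears the dimethylsilyl group through Si6. On one side C5 is bonded to C2, the ring carbon that carries the amide nitrogen with its acetyl and methyl groups. On the other side C5 is bonded to C4, which is doubly bonded to C8. C2 is doubly bonded to C7, and a single bond joins C7 to C8, so the ring holds a diene. The step as drawn is `CC(=O)N(C)[C:2]1=[CH:7][CH:8]=[CH:4][C@H:5]1[SiH:6](C)C>>CC(=O)N(C)[C:2]1=[CH:5][C@H:4]([SiH:6](C)C)[CH:8]=[CH:7]1`. The step drawn here, read from left to right, is a [1,5]-sigmatropic shift of a silyl group around a cyclopentadiene ring. Si6 moves from C5 to its neighbour C4: the Si6-C4 bond forms and the Si6-C5 bond breaks. In the drawing, C5-C2 and C8-C7 each rise to a double bond, while C4-C8 and C7-C2 each drop to a single bond.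

From the structures, one would expect silicon to be a good migrating group. The forecaster reasoned that long, polarisable bonds to carbon and a large, diffuse valence shell would let silicon sit above the edge between C4 and C5 and bond to both carbons at once. It expected this bridging to make the shift an easy one. The forecaster argued that the silyl group would sit one carbon further from the amide group in the product, which should leave the step close to thermoneutral or mildly downhill. Such a balance should place the transition state near the midpoint of the path. The forecaster expected Si6-C5 to lengthen and Si6-C4 to form synchronously because silicon would bridge both carbons. The path should run smoothly as one stage, with no intermediate.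

Barriers are counted from the minimum at the reactant end of the path; unless something else is named they are given in electronic energy, in the gas phase, at B3LYP-D3(BJ)/def2-SVP. Bond orders are Wiberg bond orders in the IAO basis. Si6-C5 and Si6-C4 are the two bonds to watch. At 2% of the stretch of the path in which the bonds change the electronic energy at B3LYP-D3(BJ)/def2-SVP in the gas phase is 7.2 kcal/mol above the minimum at the reactant end of the path, with Si6-C4 at 2.58 Å (bond order 0.07), Si6-C5 at 1.98 Å (0.72). How high does the energy stand at the transition state? The calculation gives a barrier in electronic energy above the minimum at the reactant end of the path at B3LYP-D3(BJ)/def2-SVP in the gas phase that comes to 15.7 kcal/mol. Beside it stands a barrier in electronic energy above the minimum at the reactant end of the path at ωB97M-V/def2-TZVP//B3LYP-D3(BJ)/def2-SVP in the gas phase that comes to 14.2 kcal/mol. The blind forecast of 13.0 kcal/mol for the barrier in electronic energy above the minimum at the reactant end of the path at B3LYP-D3(BJ)/def2-SVP in the gas phase came out 2.7 kcal/mol too low. Where does the transition state lie? The transition state lies at 42% of the stretch of the path in which the bonds change. The atoms to look at there are Si6, C4 and C5. At 42% of the stretch of the path in which the bonds change the electronic energy at B3LYP-D3(BJ)/def2-SVP in the gas phase is 15.7 kcal/mol above the minimum at the reactant end of the path, with Si6-C4 at 2.18 Å (bond order 0.39), Si6-C5 at 2.17 Å (0.40). At 42% of that stretch the path is not yet at its end: the energy there lies 12.0 kcal/mol above the minimum at the product end of the path. The step carries a reaction energy of 3.7 kcal/mol in electronic energy between the minima at the two ends of the path at B3LYP-D3(BJ)/def2-SVP in the gas phase. Si6-C4 reaches half of its change at 43% of the stretch of the path in which the bonds change, and Si6-C5 reaches half of its change at 42% of that stretch. At the transition state, Si6-C5 and Si6-C4 are about equally far along. Concerning the sequence of the two silicon-carbon bonds, the blind forecast that the two bonds would change together along the path is left without a verdict here. The forecast that the transition state would be central holds: judged by how far the bond changes have come, the transition state is central. As to the shape of the profile, the forecast that the path would run in one stage holds: the path runs in one stage.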